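The bonds to be made and broken in this step can be read from the labelled reaction `COC(=O)[C:8]1=[C:5](C(F)(F)F)[CH2:9][N:2]=[N:3][CH2:4]1>>COC(=O)[C:8]([C:5](C(F)(F)F)=[CH2:9])=[CH2:4].[N:2]#[N:3]`. The reactant `COC(=O)[C:8]1=[C:5](C(F)(F)F)[CH2:9][N:2]=[N:3][CH2:4]1` is a ring of six atoms, running C8, C5, C9, N2, N3, C4 and back to C8. Two ring bonds are drawn double, C5-C8 on the carbon side and N3-N2 on the nitrogen side, and the methylene carbons C9 and C4 join the two sides. The trifluoromethyl group stands on C5 and the methyl ester group on C8.

Two bonds break, C9-N2 and C4-N3, and the ring is cut in two places, so one molecule gives two. The drawn products hold no bond between atoms that were unbonded in the reactant: every other change is a change of order. C9-C5 rises to a double bond. C8-C4 rises to a double bond. C5-C8 drops to a single bond and becomes the central link of the open diene `COC(=O)[C:8]([C:5](C(F)(F)F)=[CH2:9])=[CH2:4]`, whose carbon chain reads C4, C8, C5, C9. The two methylene carbons are now its ends, and the ester and trifluoromethyl groups stand on its two inner carbons. N3-N2 rises to a triple bond, and the nitrogen pair leaves as `[N:2]#[N:3]`. The drawn structures fix which bonds change; they leave open how the path runs between them.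

Each number in a solvent rests on single points at the gas-phase geometries, in electronic energy at B3LYP-D3(BJ)/def2-SVP, and is set against the gas phase; the barrier is counted from the minimum at the reactant end of the path; up to 0.5 kcal/mol counts as about the same. The calculation finds a barrier of 9.0 kcal/mol in the gas phase. In the conductor-like model acetonitrile raises the barrier by 1.5 kcal/mol and toluene raises it by 0.8 kcal/mol. In SMD acetonitrile raises the barrier by 2.4 kcal/mol and toluene raises it by 1.4 kcal/mol. The two continuum models part most for acetonitrile: SMD gives a barrier 0.9 kcal/mol higher than the conductor-like model. The charges are IAO charges. As drawn, the labelled atoms are the ring carbons C4, C5, C8 and C9 and the ring nitrogens N2 and N3; at them C9-N2 and C4-N3 break, C9-C5 and C8-C4 rise to double bonds, N3-N2 rises to a triple bond and C5-C8 drops to a single bond. At the transition state the labelled atoms bear about as much charge, signs aside, as at the reactant end of the path. Of every 100 steps computed alike whose labelled atoms bear about as much charge, signs aside, at the transition state, acetonitrile in the conductor-like model lowers the barrier in 51, leaves it about the same in 33 and raises it in 16: this step is one of the 16 with the higher barrier; in SMD acetonitrile raises this step's barrier.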